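`N#C[C:7]1=[C:8](C#N)[C@@H:1]2[CH2:6][CH2:5][C@H:3]1[CH:9]=[C:2]2c1ncco1`

The bonds in question are C1-C6 and C3-C5, labelled on this drawing: `N#C[C:7]1=[C:8](C#N)[C@@H:1]2[CH2:6][CH2:5][C@H:3]1[CH:9]=[C:2]2c1ncco1>>N#C[c:7]1[c:8](C#N)[cH:1][c:2](-c2ncco2)[cH:9][cH:3]1.[CH2:6]=[CH2:5]`. The starting molecule has a six-membered carbon ring made of C1, C2, C9, C3, C7 and C8, with two double bonds in it, one between C7 and C8 and one between C2 and C9. C1 and C3 sit opposite each other in that ring and are joined a second way, through the two-carbon link of C6 and C5. Each of C1 and C3 carries one hydrogen. A cyano group sits on C7 and another on C8, the two carbons of one double bond. On the other double bond, C9 carries one hydrogen and C2 carries an oxazole ring, attached through the carbon between the ring oxygen and the ring nitrogen. C2 is bonded to C1, and C9 is bonded to C3, which places the oxazole next to C1 and one atom away from C3. In the reaction C1-C6 and C3-C5 break, and C5-C6 rises to a double bond as the link leaves as ethene. What is new in the other product is a benzene ring on the six ring carbons, where C1 and C3 now bear one hydrogen each and nothing else outside the ring.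

For this reaction's class there is a card (the numbers of one class's reactions, counted together), made from 34 reactions that we computed ourselves; as drawn, each is a retro-Diels-Alder loss of an alkene from a bicyclooctadiene to an arene; without exception they start from a bicyclooctadiene with cyano groups on both carbons of one double bond and a group on the other double bond. At ωB97M-V/def2-TZVP//B3LYP-D3(BJ)/def2-SVP in the gas phase, all energies are electronic; a barrier counts from the minimum at the reactant end of the path. On the card the middle eight tenths of the barriers run from 36.2 kcal/mol to 37.2 kcal/mol, around a median of 36.8 kcal/mol. Estimating each member by the median of all the others gives a mean absolute error of 0.4 kcal/mol, and 100% of the members come out within two kcal/mol. For this reaction the estimate, the median of the other members, is 36.8 kcal/mol. This reaction's own calculation finds a barrier of 36.9 kcal/mol. This barrier lies inside the span in which eight of ten of the card's barriers lie. The estimate missed by 0.1 kcal/mol, too low; that is smaller than the card's mean error of 0.4 kcal/mol. The two breaking bonds go by length on the card: the shorter of each reaction with the shorter ones, the longer with the longer; at the saddle point, the shorter breaking bond (C1-C6 here) measures 2.08 Å to 2.11 Å in eight of ten of the card's reactions, 2.10 Å by the card's estimate and 2.08 Å in the calculation; the longer breaking bond (C3-C5 here) measures 2.12 Å to 2.16 Å in eight of ten of the card's reactions, 2.13 Å by the card's estimate and 2.16 Å in the calculation.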